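`COC(=O)[N-:1][N+:3](C)=[CH2:6].CO[C:5](C)=[CH2:8]`

Note to self, so I can redo this step from the structures alone. Two bonds have to be made, C6-C8 and N1-C5. Nothing has to leave: no atom is lost from either partner. C6-N3 drops to a single bond, and C8-C5 drops to a single bond.

The step as drawn: `COC(=O)[N-:1][N+:3](C)=[CH2:6].CO[C:5](C)=[CH2:8]>>COC(=O)[N:1]1[N:3](C)[CH2:6][CH2:8][C@:5]1(C)OC`. The step drawn here, read from left to right, is a 1,3-dipolar cycloaddition of an azomethine imine to an alkene.

Now read the partners. In `COC(=O)[N-:1][N+:3](C)=[CH2:6]`, N1 carries the negative formal charge and the methoxycarbonyl group, N3 carries the positive formal charge and a methyl group, and C6 is a methylene end double-bonded to N3. In `CO[C:5](C)=[CH2:8]`, C5 carries a methyl group and a methoxy group, and C8 is the other methylene end, double-bonded to C5. The labels fix the pairing: C6 goes to C8, and N1 goes to C5. N1 and N3 stay joined on both sides of the arrow, so the new bonds tie the two partners into a ring.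

The drawn product `COC(=O)[N:1]1[N:3](C)[CH2:6][CH2:8][C@:5]1(C)OC` has a five-membered ring. Going round it: N1, N3, C6, C8, C5, and back to N1. Both nitrogens are drawn neutral there, N3 keeps its methyl group, N1 keeps the methoxycarbonyl group, and C5 holds its methyl and methoxy groups as a new stereocentre. In the calculation the transition state has the exo shape. Endo and exo go by the alkene's methyl group here, and not by its ether group.

Now the path, with two conventions for these notes. Unless something else is named, barriers are counted from the complex of the two partners and given in electronic energy, in the gas phase, at B3LYP-D3(BJ)/def2-SVP. By bond order is meant the Wiberg bond order in the IAO basis, by charge the IAO charge.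

Where does the transition state lie? 30% of the stretch of the path in which the bonds change lies before the transition state. How high does it stand? The calculation gives a barrier of 5.6 kcal/mol in electronic energy above the complex of the two partners at B3LYP-D3(BJ)/def2-SVP in the gas phase. Beside it stands a barrier of 8.0 kcal/mol in electronic energy above the complex of the two partners at ωB97M-V/def2-TZVP//B3LYP-D3(BJ)/def2-SVP in the gas phase.

The atoms to look at there are C6 with C8 and N1 with C5: the point at 30% of the stretch of the path in which the bonds change has an electronic energy at B3LYP-D3(BJ)/def2-SVP in the gas phase of 5.6 kcal/mol above the complex of the two partners, with 2.22 Å for C6-C8 (bond order 0.35), 2.51 Å for N1-C5 (0.15). How far have the bond changes come at the transition state? Judged by how far the bond changes have come at the transition state, 25% on average (under 40% early, over 60% late), the transition state is early; the per cent of the stretch says where it lies on the way, which is another measure.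

Do C6-C8 and N1-C5 change together or one after the other? Along the path N1-C5 lags behind C6-C8. Bond by bond, C6-C8 has made half of its change by 38% of the stretch of the path in which the bonds change, and N1-C5 has made half of its change by 65% of that stretch. The path has a single stage.

Then the same two pairs, C6 with C8 and N1 with C5: the point at 98% of the stretch of the path in which the bonds change has an electronic energy at B3LYP-D3(BJ)/def2-SVP in the gas phase of 31.9 kcal/mol below the complex of the two partners, with 1.54 Å for C6-C8 (bond order 0.99), 1.64 Å for N1-C5 (0.83). At 98% of that stretch the path is not yet at its end: the energy there lies 10.8 kcal/mol above the minimum at the product end of the path. Computed for the step is a -42.7 kcal/mol reaction energy in electronic energy between the minima at the two ends of the path at B3LYP-D3(BJ)/def2-SVP in the gas phase.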